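What happens to the barrier of this nitrone ring closure when the methoxy group on the alkene is exchanged for a trifluoromethyl group?

Start with the drawing of the methoxy member: `C/[CH:2]=[N+:9](/C)[O-:6].CO[C:7](C)=[CH2:8]>>CO[C@:7]1(C)[O:6][N:9](C)[C@H:2](C)[CH2:8]1`. In the nitrone `C/[CH:2]=[N+:9](/C)[O-:6]`, C2 carries a methyl group and a hydrogen, N9 carries a methyl group, and O6 stands on N9. In the alkene `CO[C:7](C)=[CH2:8]`, C8 is a bare methylene end, while C7 carries a methyl group and the methoxy group. The other member uses `C[C:7](C(F)(F)F)=[CH2:8]`, with the trifluoromethyl group in that same place on C7. In both members C2-C8 and O6-C7 form, closing a ring of five atoms, and C2-N9 and C8-C7 each drop to a single bond. The group that varies therefore sits directly on an atom of a new bond.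

From the structures one would expect the methoxy group to push electron density toward C8 and to help C7 carry positive charge. The forecaster reasoned that C8 should then reach toward the electron-poor C2. The trifluoromethyl group was thought to do the opposite by drawing electron density away. The forecaster judged the polarity mismatched for O6 bonding to C7 next to the three fluorines. It concluded that the methoxy member would have the lower barrier, and it guessed how wide the gap would be.

Here the level is ωB97M-V/def2-TZVP//B3LYP-D3(BJ)/def2-SVP in the gas phase, energies are told in electronic energy and a barrier is measured from the separated molecules, save where something else is named. The blind forecast that the methoxy member would have the lower barrier does not hold: the barrier in electronic energy above the separated molecules at ωB97M-V/def2-TZVP//B3LYP-D3(BJ)/def2-SVP in the gas phase for the trifluoromethyl member, 14.6 kcal/mol, is lower than that for the methoxy member, 16.5 kcal/mol. In the calculation, the barrier in electronic energy above the separated molecules at ωB97M-V/def2-TZVP//B3LYP-D3(BJ)/def2-SVP in the gas phase of the trifluoromethyl member lies 1.9 kcal/mol below that of the methoxy member. Now the width of the gap. The blind forecast of 4.0 kcal/mol for the gap by which the methoxy member would lie below the other, both barriers taken in electronic energy above the separated molecules at ωB97M-V/def2-TZVP//B3LYP-D3(BJ)/def2-SVP in the gas phase, came out 5.9 kcal/mol too large.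

Next come the two transition states. The charges are IAO charges and the bond orders are of Wiberg's kind, in the IAO basis, at B3LYP-D3(BJ)/def2-SVP. The transition state is early in both members.

The varied group stands on C7. The bond to ask about now is O6-C7. O6-C7 at the transition state of the trifluoromethyl member, 2.14 Å, is shorter than that bond at the transition state of the methoxy member, 2.26 Å.

The other new bond is C2-C8, with the charge on C2 beside it. The two members are about the same in the C2-C8 distance and the charge on C2, all at the transition state.

Now the charges, taking C7 itself to begin with. The charge on C7 at the transition state of the methoxy member, 0.26 e, is more positive than that at the transition state of the trifluoromethyl member, 0.01 e. The atoms at the other ends of the new bonds and C8 come next. The charge on O6 at the transition state of the trifluoromethyl member, -0.43 e, is more positive than that at the transition state of the methoxy member, -0.52 e, and the charge on C8 at the transition state of the trifluoromethyl member, -0.32 e, is more positive than that at the transition state of the methoxy member, -0.36 e.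

The step ends at the ring `CO[C@@]1(C)C[C@@H](C)N(C)O1` for the methoxy member and at `C[C@@H]1C[C@](C)(C(F)(F)F)ON1C` for the trifluoromethyl member. The reaction energy in electronic energy between the separate, relaxed molecules of the two sides at ωB97M-V/def2-TZVP//B3LYP-D3(BJ)/def2-SVP in the gas phase for the methoxy member, -35.2 kcal/mol, and that for the trifluoromethyl member, -35.3 kcal/mol, are about the same.

One more pair of barriers belongs here. The barrier in electronic energy above the separated molecules at B3LYP-D3(BJ)/def2-SVP in the gas phase for the trifluoromethyl member, 7.9 kcal/mol, is lower than that for the methoxy member, 10.3 kcal/mol.

Does the O6-C7 distance at the transition state go along with the barrier in this pair?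

In this pair the lower barrier in electronic energy above the separated molecules at ωB97M-V/def2-TZVP//B3LYP-D3(BJ)/def2-SVP in the gas phase goes with the shorter O6-C7 distance at the transition state.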